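The question: how does the step `O=c1o[cH:6][cH:4][cH:8][cH:2]1.C[C:7]#[C:1]C(F)(F)F>>C[C:7]1=[C:1](C(F)(F)F)[C@@H:2]2C(=O)O[C@H:6]1[CH:4]=[CH:8]2` run along its path, and how high is its barrier?

In the ring `O=c1[cH:2][cH:8][cH:4][cH:6]o1`, C6 is bonded to the ring oxygen and C2 is bonded to the carbonyl carbon of the lactone. The alkyne `C[C:7]#[C:1]C(F)(F)F` joins C1 and C7 by a triple bond; C1 carries the trifluoromethyl group and C7 the methyl group. Two new bonds form, C2-C1 and C6-C7. In `C[C:7]1=[C:1](C(F)(F)F)[C@H:2]2[CH:8]=[CH:4][C@@H:6]1OC2=O`, C1 and C7 are joined by a double bond, and the lactone forms a bridge in a bicyclic skeleton. As drawn, from left to right, this step is a Diels-Alder reaction of a 2-pyrone with an alkyne.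

From these structures the forecaster reasoned that the step would pass through a single transition state, in one stage. The forecaster mistakenly thought that the ring oxygen would make C6 the more nucleophilic end of the ring; that end is in fact C2. On the same mistaken view, it judged that C2, next to the carbonyl, would be the poorer donor, though C2 is the better one. The forecaster reasoned that the trifluoromethyl group on C1 would pull electron density away, and that the accepting orbital would be largest at C7. It concluded that the best contact would lie between C6 and C7, and that C6-C7 should change before C2-C1. The forecaster expected the ring to give up its conjugation reluctantly and the alkyne to be only moderately activated. The forecaster reasoned that both would push the barrier up. The forecaster reasoned that an alkyne of moderate activation and a ring forced to distort would place the transition state around the middle of the path.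

Now to the path, from the reactant end. Energies are given in electronic energy at B3LYP-D3(BJ)/def2-SVP in the gas phase, unless something else is named, and a barrier is counted from the complex of the two partners, and by bond order is meant the Wiberg bond order in the IAO basis. The atoms to watch are C2 and C1, then C6 and C7. 1% into the stretch of the path in which the bonds change, the electronic energy at B3LYP-D3(BJ)/def2-SVP in the gas phase stands at 17.5 kcal/mol above the complex of the two partners; C2-C1 is 2.64 Å long (bond order 0.05), C6-C7 is 2.71 Å long (0.05).

How many stages does the path have? The blind forecast that the path would run in one stage holds: the path runs in one stage.

Where does the transition state lie? The transition state lies at 42% of the stretch of the path in which the bonds change. The pairs to look at there are C2 with C1 and C6 with C7. 42% into the stretch of the path in which the bonds change, the electronic energy at B3LYP-D3(BJ)/def2-SVP in the gas phase stands at 27.6 kcal/mol above the complex of the two partners; C2-C1 is 2.23 Å long (bond order 0.31), C6-C7 is 2.27 Å long (0.30).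

Do C2-C1 and C6-C7 change together or one after the other? The blind forecast that C6-C7 would change before C2-C1 along the path does not hold: along the path C6-C7 and C2-C1 change together. Over the stretch as a whole, C2-C1 is half changed at 54% of the stretch of the path in which the bonds change, and C6-C7 is half changed at 54% of that stretch.

On the position of this saddle point, the blind forecast that the transition state would be central does not hold: the two forming bonds have made 32% of their change in bond order at the transition state, on average: by that measure (under 40% early, over 60% late) it is early; where it lies on the way, in per cent of the stretch, is another measure.

How high is it? The calculation gives a barrier of 29.3 kcal/mol in electronic energy above the complex of the two partners at ωB97M-V/def2-TZVP//B3LYP-D3(BJ)/def2-SVP in the gas phase. Beside that figure stands a barrier of 27.6 kcal/mol in electronic energy above the complex of the two partners at B3LYP-D3(BJ)/def2-SVP in the gas phase. The blind forecast of 27.0 kcal/mol for the barrier in electronic energy above the complex of the two partners at B3LYP-D3(BJ)/def2-SVP in the gas phase was 0.6 kcal/mol too low, which counts as a hit.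

Finally, the point at 42% of the stretch of the path in which the bonds change is not the path's end: its energy stands 57.0 kcal/mol above the minimum at the product end of the path. The step comes with a reaction energy of -29.4 kcal/mol in electronic energy between the minima at the two ends of the path at B3LYP-D3(BJ)/def2-SVP in the gas phase.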